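The ring of atoms in which the bonds change is marked by the labels of the reaction as drawn: `C/[CH:1]=[S+:3]/[O-:7].O=C(c1ccco1)[CH:6]=[CH2:5]>>C[C@H:1]1[S:3][O:7][C@H:6](C(=O)c2ccco2)[CH2:5]1`. As drawn, from left to right, this step is a 1,3-dipolar cycloaddition of a sulfine (a thiocarbonyl oxide) to an alkene.

Which atoms belong to that ring? Three come from the sulfine: C1, S3 and O7, in a chain with S3 in the middle. Two come from the alkene: C5 and C6, joined by its double bond. At the saddle point these reacting atoms form a ring of five atoms, and the transition state is exo, with the ketone's carbonyl group s-cis to the C5-C6 double bond.

What does the sulfine `C/[CH:1]=[S+:3]/[O-:7]` bear at its reacting atoms? C1 carries a methyl group and one hydrogen, and a double bond joins it to S3. S3 has a formal positive charge and O7 a formal negative charge. O7 is a terminal oxygen, bound to S3 alone. S3 carries no substituent beyond C1 and O7.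

What does the alkene `[CH2:5]=[CH:6]C(=O)c1ccco1` bear? C5 is a plain methylene end with two hydrogens. C6 carries one hydrogen and the carbonyl carbon of a ketone. On its other side that carbonyl carbon is joined to a furan ring, at the ring carbon next to the furan oxygen.

Which bonds are new? There are two. C1-C5 forms between the methyl-bearing carbon of the sulfine and the methylene end of the alkene. O7-C6 forms between the sulfine oxygen and the alkene carbon that bears the ketone.

What happens to the bonds already present? C1-S3 drops to a single bond, and C5-C6 drops to a single bond. S3-O7 is drawn as a single bond on both sides of the arrow, and the formal charges on S3 and O7 are absent from the product. No bond breaks as drawn.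

What stands at the end? In the product `C[C@@H:1]1[CH2:5][C@@H:6](C(=O)c2ccco2)[O:7][S:3]1` the atoms close one ring in the order C1, S3, O7, C6, C5. C1 bears the methyl group and one hydrogen. C6 bears the ketone with its furan ring and one hydrogen. C5 is a methylene group between C1 and C6, and S3 lies between C1 and O7 with no substituent. The carbonyl group and the furan ring are drawn alike on both sides of the arrow.

How far a bond has come means the share that it has made of its change in Wiberg bond order between the path's two ends; energies are electronic, at B3LYP-D3(BJ)/def2-SVP, in the gas phase, counted from the complex of the two partners. The barrier comes to 13.1 kcal/mol, the reaction energy to -32.4 kcal/mol. The saddle point has C1-C5 at 2.05 Å (bond order 0.48) and O7-C6 at 2.35 Å (bond order 0.25).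

On the mean the two forming bonds have come 36% of their way at the saddle point; the 299 steps of its class computed alike show a median of 37%, eight of ten between 33% and 39%: this step lies inside that span. Of these steps the half with a reaction energy of -30.6 kcal/mol or under has its saddle points at a median of 36%, the other half at 38%: in this class the bonds have come less far at the saddle points of the more downhill steps; this step is of the more downhill half. Three classes computed alike, in the order of their median reaction energies, each with that median and with the median of how far the bonds have come at its saddle points: a 1,3-dipolar cycloaddition of a nitrile oxide to an alkyne, 118 steps: -76.2 kcal/mol, 18%; this step's class, 299 steps: -30.6 kcal/mol, 37%; a loss of carbon monoxide from a furan-2,3-dione to an alpha-oxoketene, 158 steps: +18.8 kcal/mol, 69%. A next step of this step's class has 4 points to allow for around the class's median: eight of ten or more of its steps keep within that; less far the more downhill that next step is. The def2-SVP basis is too small for the bonds of oxidised sulfur. On the same geometries the more reliable ωB97M-V/def2-TZVP gives this step a barrier of 21.0 kcal/mol and a reaction energy of -27.5 kcal/mol. At ωB97M-V/def2-TZVP the median reaction energy for this step's class would be about -27 kcal/mol in place of -30.6 kcal/mol.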